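`CC(=O)OC[S:4]C.C[C:5](=[O:8])[O:1][OH:7]`

We start at the sulfur. S4 carries a methyl group and a methylene, and that methylene bears the oxygen of an ester group. In the other molecule, O1 and O7 are bonded to each other. O7 also carries the hydrogen H7, while O1 is joined to the acetyl carbon C5, which also bears O8. We write the step on the board as `CC(=O)OC[S:4]C.C[C:5](=[O:8])[O:1][OH:7]>>CC(=O)OC[S@@:4](C)=[O:7].C[C:5]([OH:8])=[O:1]`. Reading across the arrow, we see that S4-O7 forms and H7-O8 forms, while O7-H7 and O7-O1 break. The step drawn here, read from left to right, is an oxidation of a sulfide or thiophene at sulfur by a peracid. The barrier is computed for the neutral sulfide and the neutral peracid in the gas phase, so it gives no rate, and this step alone does not show how a sulfide compares with its sulfoxide.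

From the structures one would expect the ester oxygen to pull electron density from S4 through the methylene. The forecaster reasoned that this should dampen S4 as a nucleophile and raise the barrier. The forecaster expected O1 to be a good leaving group, and it reasoned that the hydrogen relay to O8 should avoid any build-up of charge. The forecaster expected the weak oxygen-oxygen bond to give way to a strong sulfur-oxygen bond, and it thought that this trade should release a great deal of energy.

Now we fix our convention: unless something else is named, an energy here is an electronic energy at ωB97M-V/def2-TZVP on geometries from B3LYP-D3(BJ)/def2-SVP in the gas phase and a barrier is counted from the separated molecules. For the saddle point of this step, the calculation gives a barrier of 15.3 kcal/mol in electronic energy above the separated molecules at ωB97M-V/def2-TZVP//B3LYP-D3(BJ)/def2-SVP in the gas phase. The blind forecast of 15.0 kcal/mol for the barrier in electronic energy above the separated molecules at ωB97M-V/def2-TZVP//B3LYP-D3(BJ)/def2-SVP in the gas phase turned out 0.3 kcal/mol too low, which counts as a hit.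

Let us walk through the other kinds of energy for this same saddle point. Zero-point energy is the vibrational energy that a molecule keeps even in its lowest vibrational state. With that term included, we write a barrier of 15.3 kcal/mol in electronic energy with zero-point energy above the separated molecules at ωB97M-V/def2-TZVP//B3LYP-D3(BJ)/def2-SVP in the gas phase. Enthalpy comes next on the board, with a barrier of 15.0 kcal/mol in enthalpy above the separated molecules at ωB97M-V/def2-TZVP//B3LYP-D3(BJ)/def2-SVP in the gas phase. Then we turn to free energy and find a barrier of 28.1 kcal/mol in free energy (harmonic, 1 atm) above the separated molecules at ωB97M-V/def2-TZVP//B3LYP-D3(BJ)/def2-SVP in the gas phase. At B3LYP-D3(BJ)/def2-SVP in the gas phase, free energy (harmonic, 1 atm) in place of electronic energy raises the barrier, counted from the separated molecules, by 12.8 kcal/mol. Treating the low modes differently, we arrive at a barrier of 28.6 kcal/mol in free energy (low modes after Grimme, 1 atm) above the separated molecules at ωB97M-V/def2-TZVP//B3LYP-D3(BJ)/def2-SVP in the gas phase. The change of standard state brings us to a barrier of 26.2 kcal/mol in free energy (harmonic, 1 M) above the separated molecules at ωB97M-V/def2-TZVP//B3LYP-D3(BJ)/def2-SVP in the gas phase and a barrier of 26.7 kcal/mol in free energy (low modes after Grimme, 1 M) above the separated molecules at ωB97M-V/def2-TZVP//B3LYP-D3(BJ)/def2-SVP in the gas phase.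

Now let us look at where the step leads. The calculation yields a reaction energy that comes to -40.1 kcal/mol in electronic energy between the separate, relaxed molecules of the two sides at ωB97M-V/def2-TZVP//B3LYP-D3(BJ)/def2-SVP in the gas phase. The blind forecast of -55.0 kcal/mol for the reaction energy in electronic energy between the separate, relaxed molecules of the two sides at ωB97M-V/def2-TZVP//B3LYP-D3(BJ)/def2-SVP in the gas phase turned out 14.9 kcal/mol too low. The path shows a reaction energy that comes to -44.7 kcal/mol in electronic energy between the minima at the two ends of the path at ωB97M-V/def2-TZVP//B3LYP-D3(BJ)/def2-SVP in the gas phase. We also note a reaction energy that comes to -33.6 kcal/mol in electronic energy between the minima at the two ends of the path at B3LYP-D3(BJ)/def2-SVP in the gas phase.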